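What happens to the atoms in `C[S@@:3](=O)[O:6][CH2:7][C:5]#[C:9]c1ccc(C#N)cc1>>C[S:3](=O)(=[O:6])[C:9](c1ccc(C#N)cc1)=[C:5]=[CH2:7]`, and how high is the barrier of that step?

One bond has to be made and one has to be broken: C9-S3 forms and C7-O6 breaks. The step drawn here, read from left to right, is a [2,3] rearrangement of a propargyl sulfinate to an allenyl sulfone. The reactant, `C[S@@:3](=O)[O:6][CH2:7][C:5]#[C:9]c1ccc(C#N)cc1`, is an ester of a sulfinic acid. Its sulfur, S3, carries a methyl group, one doubly bonded oxygen and the singly bonded O6, and it is drawn as a stereocentre. O6 links S3 to the methylene carbon C7, and C7 is attached to C5, one end of the carbon-carbon triple bond. The other end of that triple bond, C9, carries a benzene ring with a cyano group in the para position. The chain from S3 to C9 runs through O6, C7 and C5, and at the saddle point these reacting atoms form a ring of five atoms. In the product, `[CH2:7]=[C:5]=[C:9](c1ccc(C#N)cc1)[S:3](C)(=O)=[O:6]`, S3 is bonded directly to C9. O6-S3 rises to a double bond, and the sulfur, now with two doubly bonded oxygens, carries no stereo mark as drawn. C5-C7 rises to a double bond, and the triple bond C9-C5 becomes a double bond, which gives an allene with C5 at its centre. One end of the allene is a bare methylene, C7; the other, C9, bears the sulfonyl group and the cyano-substituted ring.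

Both barriers are electronic energies in the gas phase, counted from the reactant at its lowest located minimum, on geometries from B3LYP-D3(BJ)/def2-SVP. Between B3LYP-D3(BJ)/def2-SVP and B3LYP-D3(BJ)/def2-TZVP this step's barrier moves by -5.6 kcal/mol: from 33.0 kcal/mol to 27.4 kcal/mol. The moves of 85 steps computed alike in its class have the median -6.2 kcal/mol; between -7.2 kcal/mol and -5.6 kcal/mol fall eight of ten moves: this step lies at the upper edge of that span. For a next step computed alike expect the barrier at B3LYP-D3(BJ)/def2-TZVP within 1.0 kcal/mol of its barrier at B3LYP-D3(BJ)/def2-SVP plus the class's median: it held in eight of ten or more of these steps. Taken as it is, this step's barrier at B3LYP-D3(BJ)/def2-SVP misses the one at B3LYP-D3(BJ)/def2-TZVP by 5.6 kcal/mol; the sum with the median is 26.8 kcal/mol, 0.6 kcal/mol the distance left: within the allowance. This step is itself among the 85 steps counted.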